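`[H]/N=C(/[C:6](C)=[O:7])[CH:2](C)[OH:8]>>[H]/N=C(/[CH:6](C)[OH:7])[C:2](C)=[O:8]` is the first reaction, and `CC(C)/[C:4](C)=[N:12]/[CH2:11][O:10]C>>CC(C)[C:4](C)([N:12]=[CH2:11])[O:10]C` is the second reaction. Both drawings start from an open-chain imine and end at an imine.

The reactant of the first reaction is built around an imine carbon whose nitrogen carries a hydrogen. That carbon holds two arms, an acetyl group and a hydroxyethyl group. In the acetyl arm, C6 bears a methyl group and is doubly bonded to O7. In the hydroxyethyl arm, C2 bears a methyl group, the hydrogen H2 and the hydroxyl oxygen O8, and O8 carries the hydrogen H8. The imine carbon thus links a carbonyl carbon to a carbon that bears a hydroxyl group. Two hydrogens change their partners. H2 starts on C2 and ends on C6, so C2-H2 breaks and C6-H2 forms. H8 starts on O8 and ends on O7, so O8-H8 breaks and O7-H8 forms. The two carbon-oxygen bonds change order in the same step: C2-O8 rises to a double bond, and C6-O7 drops to a single bond. C2, H2, C6, O7, H8 and O8 form a ring of six atoms at the transition state, and the imine carbon stands outside that ring. The methyl groups stay on C2 and C6, and the nitrogen keeps its hydrogen. At the end the carbonyl stands on C2 and the hydroxyl group on C6, so the ketone and the alcohol have traded places. Read without labels, the product carries the same two arms on the imine carbon as the reactant, an acetyl group and a hydroxyethyl group, and the plain drawings of the two ends differ in the sense of the carbon-nitrogen double bond. All barriers here stand at ωB97M-V/def2-TZVP on geometries from B3LYP-D3(BJ)/def2-SVP in the gas phase; each barrier is counted from the minimum at the reactant end of the path. Zero-point and thermal terms come from a frequency calculation at B3LYP-D3(BJ)/def2-SVP, at 298.15 K. For the first reaction, in kcal/mol: 63.2 in electronic energy, 57.8 with zero-point energy, 57.4 as an enthalpy, 58.8 as a free energy (harmonic, 1 atm), 58.3 as a free energy (low modes after Grimme, 1 M).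

The reactant of the second reaction has C4 as its imine carbon, and C4 bears a methyl group and an isopropyl group. C4 is doubly bonded to N12, and N12 is joined to the methylene carbon C11. C11 bears a methoxy group through O10, so the chain runs from C4 through N12 and C11 to O10. All the hydrogens of this molecule sit on carbon: on the methyl groups, the isopropyl group and the methylene group. The methoxy group shifts from C11 to C4, so C11-O10 breaks and C4-O10 forms. The double bond changes place along the chain: C4-N12 drops to a single bond, and C11-N12 rises to a double bond. N12 keeps both of its neighbours, and the methyl group stays on O10. C4, N12, C11 and O10 form a ring of four atoms at the transition state. At the end C4 is bonded to four different groups: methyl, isopropyl, methoxy and the new imine nitrogen. C11 has become the methylene end of that imine. The carbon that holds both oxygen and nitrogen is C11 at the start and C4 at the end. From electronic energy to free energy, the second reaction's barrier in kcal/mol reads 64.2 (electronic energy), 61.6 (zero-point energy added), 61.5 (enthalpy), 62.4 (free energy, harmonic, 1 atm), 62.0 (free energy, low modes after Grimme, 1 M). A move of the standard state from 1 atm to 1 M changes neither free-energy barrier: one species goes in and one saddle point comes out in each reaction. The low modes' treatment after Grimme moves the first reaction's barrier by about -0.5 and the second's by about -0.3 kcal/mol in the last step, apart from the standard state.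

The two drawings share the carbon-nitrogen double bond and differ in what happens to it. In the first reaction the imine carbon stands outside the ring of reacting atoms, whereas in the second reaction the double bond lies inside that ring and changes place. What travels differs too: two hydrogens in the first reaction, a methoxy group in the second reaction. The reactant of the first reaction holds a carbonyl, a hydroxyl group and a hydrogen on nitrogen, and the reactant of the second reaction holds an ether oxygen and an isopropyl group. Each product holds exactly the atoms of its reactant. Across the two drawings, one or more of the bonds that form or break in the first reaction end at a hydrogen atom, in the second reaction none does; both start from one molecule and end as one; the two are paired because their electronic barriers lie within 5.0 kcal/mol, their heavy atoms within three, they share no molecule and are not of one class. The two barriers, within 1.0 kcal/mol of each other in electronic energy, lie 3.7 kcal/mol apart in free energy (low modes after Grimme, 1 M), the second reaction's the higher. Zero-point energy changes the first reaction's barrier less the second's by -2.8, the step to enthalpy by -0.3, the step to free energy by +0.5 and the last step by -0.1 kcal/mol: -2.7 kcal/mol in all, from -1.0 kcal/mol in electronic energy to -3.7 kcal/mol in free energy (low modes after Grimme, 1 M); a plus raises the first reaction's barrier against the second's. Of the four steps zero-point energy moves the gap most; among pairs of this kind (a hydrogen at the changing bonds in one reaction alone; both from one molecule to one) chosen as this one is, computed alike, in which one step leads at all, it is that step in 74 of every 100. Zero-point energy shifts the first reaction's barrier by -5.4 and the second reaction's by -2.6 kcal/mol; the lower of the two steps is the first reaction's. The bond C2-H2 sits on the hydroxyl-bearing arm of the drawn reactant, where C2 is joined directly to the imine carbon. As drawn, the first reaction starts with nine bonds to hydrogen, the second with fifteen. Above 2,500 cm-1 the first reaction has nine modes in the reactant and seven at the saddle point, the second fifteen and fifteen; in both the first count equals the number of bonds to hydrogen atoms; the first reaction has two such modes fewer at its saddle point and two bonds to hydrogen that break, C2-H2 and O8-H8; the second reaction has none fewer and none that breaks. The modes above 2,500 cm-1 move the first reaction's barrier by -9.5 and the second's by +0.1 kcal/mol: the first reaction's part is the lower; all other modes together move the first's by +4.1 and the second's by -2.7 kcal/mol. In this pair, as in 79 of 100 of its kind, the lower zero-point step is that of the reaction with a hydrogen among the atoms whose bonds form or break; here every pair of the kind is counted, whichever step leads, and only the two zero-point steps are compared. The modes above 2,500 cm-1 are the stretches of the bonds to hydrogen; in the first reaction the two bonds to hydrogen that break have no such stretch at the saddle point, and these stretches' zero-point energy comes off the barrier; the modes above 2,500 cm-1 put 9.6 kcal/mol between the two zero-point steps, and all other modes together close 6.8 kcal/mol of that gap again.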